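`COC(=O)[C@:4]12[C@](C)(C(C)=O)C[C@H:5]([CH:3]=[N:6]1)[N:9]=[N:7]2`

Which bonds have to be made and broken here, and do C4-N7 and N9-C5 stand among them? The reaction as drawn is `COC(=O)[C@:4]12[C@](C)(C(C)=O)C[C@H:5]([CH:3]=[N:6]1)[N:9]=[N:7]2>>COC(=O)[C:4]1=[N:6][CH:3]=[CH:5]C[C@@]1(C)C(C)=O.[N:9]#[N:7]`.

As drawn, from left to right, this step is a retro-Diels-Alder loss of dinitrogen from the bridged adduct of an azine and an alkene or allene.

What is the molecule on the left? It is one bridged bicycle with C4 and C5 as its bridgeheads. Three bridges of two atoms each run between them: N7 and N9 joined by a double bond, N6 and C3 joined by a double bond, and a pair of carbons.

What stands on the right? Two separate molecules. One is dinitrogen, made of N7 and N9 alone. The other holds a single ring of six atoms, one of them a nitrogen.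

Which bonds are gone? Two bonds break: C4-N7 and N9-C5. They are the links that tie the nitrogen pair to the bridgeheads.

Which bonds are new? No pair of atoms that stood apart on the left is bonded on the right. The new bonds are new in order alone. C4-N6 rises to a double bond, C5-C3 rises to a double bond, and C3-N6 drops to a single bond. N7-N9, a double bond on the left, is the triple bond of dinitrogen on the right.

What sits at these atoms? C4 carries the ester group, and C3 and C5 carry one hydrogen each. The ring carbon bonded to C4 bears a methyl group and an acetyl group. C4 and C5 are stereocentres on the left, and on the right neither is.

Both reaction energies are differences between the separate, relaxed molecules of the two sides, product side less reactant side; the class is one in which one molecule becomes two; the level is B3LYP-D3(BJ)/def2-SVP in the gas phase, for geometries and harmonic frequencies too. This step has an electronic reaction energy of -34.2 kcal/mol; with zero-point energy it stands at -38.1 kcal/mol: a correction of -3.9 kcal/mol. Every vibration keeps some energy even at absolute zero, its zero-point energy; two molecules made from one have fewer vibrations together than the one had. Across all classes, over 8,144 computed steps in which one molecule becomes two (none larger than 24 non-hydrogen atoms), the middle one of the corrections is -3.8 kcal/mol; four in five stay between -5.0 kcal/mol and -2.4 kcal/mol; a step of an unknown class can go by this: take 3.8 kcal/mol off its electronic reaction energy, give or take 1.4 kcal/mol. Counting this class alone, 538 steps give a median correction of -4.1 kcal/mol, four in five between -4.4 kcal/mol and -3.8 kcal/mol; this step's own correction lies inside that range. On a further step of the class the estimate of the reaction energy with zero-point energy is its electronic reaction energy less 4.1 kcal/mol, give or take 0.3 kcal/mol, as far as that range reaches from the median; such a margin covers the correction alone and says nothing of how accurate either reaction energy is. For this step the count of molecules alone leads to -38.0 kcal/mol, the calculation to -38.1 kcal/mol: a gap of 0.1 kcal/mol, inside the count's margin of 1.4 kcal/mol. The class's rule yields -34.2 kcal/mol less 4.1 kcal/mol, that is -38.3 kcal/mol, and leaves 0.2 kcal/mol to the computed -38.1 kcal/mol: inside the class's margin of 0.3 kcal/mol; here the coarser rule comes nearer.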